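What happens when these two ketenes meet, and what margin should I keep on the barrier of a step like this one?

Begin with the groups on and next to the reacting atoms, as the drawing has them: `CC[CH:5]=[C:9]=O.CC(C(C)C)=[C:2]=[O:7]>>CC[C@@H:5]1[C:9](=O)[O:7]/[C:2]1=C(/C)C(C)C`. As drawn, from left to right, this step is a [2+2] cycloaddition of two ketenes to a 4-alkylidene beta-lactone (the diketene type).

On the left stand two ketenes, and each has a central carbon with one double bond to carbon and one double bond to oxygen. One of them has C9 as that central carbon. C9 holds its own oxygen by a double bond and is joined by a double bond to C5, and C5 bears one hydrogen and an ethyl group. The other has C2 as its central carbon, and the oxygen on C2 is O7. The far end of its carbon-carbon double bond is an unlabelled carbon with a methyl group, an isopropyl group and no hydrogen. Neither molecule carries a formal charge, and the product has none.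

Now the bonds. The two molecules are joined at two places. C5-C2 forms, a new carbon-carbon bond from the end carbon of one ketene to the central carbon of the other. C9-O7 forms, a new carbon-oxygen bond from the central carbon of the one to the oxygen of the other. C5-C9 drops to a single bond, and C2-O7 drops to a single bond. Two double bonds stay as drawn: the one from C9 to its own oxygen, and the one from C2 to the carbon with the methyl and isopropyl groups.

The product has a new four-membered ring of three carbons and one oxygen. In that ring C5 bears the ethyl group and its hydrogen, C9 is a carbonyl carbon, O7 links C9 to C2, and C2 carries the exocyclic double bond. The drawing gives C5 one defined configuration and the exocyclic double bond one defined arrangement.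

Both barriers count from the separated molecules, at B3LYP-D3(BJ)/def2-SVP, with geometries and harmonic frequencies of that level, as ideal gases at 298.15 K and 1 atm each; in this class two molecules meet at the saddle point. From electronic to Gibbs free energy a barrier adds three changes: zero-point energy, thermal enthalpy, and entropy times minus the temperature. A correction of +14.3 kcal/mol leads from 17.2 kcal/mol in electronic energy to 31.5 kcal/mol in free energy. The entropy term alone comes to +13.8 kcal/mol: at the saddle point two molecules move as one unit, and free motion has turned into vibration. 272 reactions of the class are counted: their median correction is +14.0 kcal/mol, and four of five run from +13.1 kcal/mol to +14.9 kcal/mol; here it lies inside that range. Among these reactions a correction of +14.0 kcal/mol brought the electronic barrier to the one in free energy, within a margin of 0.9 kcal/mol, in at least four cases in five. Here: 17.2 kcal/mol plus 14.0 kcal/mol makes 31.2 kcal/mol, against 31.5 kcal/mol computed: 0.3 kcal/mol apart, inside the margin.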